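`O=S(=O)(c1ccccc1)[N:9]=[N+:4]=[N-:2].CC(=O)O[CH:8]=[CH2:6]>>CC(=O)O[C@@H:8]1[N:9](S(=O)(=O)c2ccccc2)[N:4]=[N:2][CH2:6]1`

`O=S(=O)(c1ccccc1)[N:9]=[N+:4]=[N-:2].N#CC[CH:8]=[CH2:6]>>N#CC[C@H:8]1[N:9](S(=O)(=O)c2ccccc2)[N:4]=[N:2][CH2:6]1`

The two reactions drawn here belong to one class: read from left to right, each is a 1,3-dipolar cycloaddition of an azide to an alkene.

The azide is the same in the acetoxy member and the cyanomethyl member: benzenesulfonyl azide, a chain of three nitrogens, N9, N4 and N2, with N9 bonded to the sulfur of the phenylsulfonyl group and N2 at the open end. The alkene also has the same reacting part in each member, a terminal carbon-carbon double bond between C8 and C6, with C6 as the methylene end. Two bonds form, N9-C8 and N2-C6, and no bond is drawn as breaking. The C8-C6 bond drops to a single bond, and so does the N9-N4 bond.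

The one change sits on C8. In the acetoxy member the alkene is vinyl acetate, and C8 carries the acetoxy group through its single-bonded oxygen, with the ester carbonyl beyond that oxygen. In the cyanomethyl member the alkene is allyl cyanide, and C8 carries the cyanomethyl group through a methylene carbon, with the cyano group at its far end. C8 gains a bond in this step, so in each member the changed group stands directly on a reacting atom.

Each product is a triazoline, a five-membered ring of N9, N4, N2, C6 and C8, with a double bond between N4 and N2 and the phenylsulfonyl group on N9. Its C8 bears the acetoxy group in the one product and the cyanomethyl group in the other.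

No structure is optimised anew for either level: the geometries are those of B3LYP-D3(BJ)/def2-SVP; both members' barriers are counted from the separated molecules; which barrier is the lower is said only for gaps over 1.0 kcal/mol; every barrier below is an electronic energy in the gas phase.

For the acetoxy member the barrier at B3LYP-D3(BJ)/def2-SVP is 8.1 kcal/mol, for the cyanomethyl member it is 9.7 kcal/mol: the two lie 1.6 kcal/mol apart, and the acetoxy member has the lower barrier.

At B3LYP-D3(BJ)/def2-TZVP one finds a barrier of 14.4 kcal/mol for the acetoxy member and of 14.5 kcal/mol for the cyanomethyl member; with 0.1 kcal/mol between the two, the barriers are too close to call.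

The acetoxy member's barrier moves by +6.3 kcal/mol from B3LYP-D3(BJ)/def2-SVP to B3LYP-D3(BJ)/def2-TZVP, the cyanomethyl member's by +4.8 kcal/mol; the gap, the cyanomethyl member's barrier less the acetoxy member's, goes from +1.6 kcal/mol to +0.1 kcal/mol: a move of 1.5 kcal/mol.

Among 490 counted pairs that 505 reactions of the class form, barriers move by 4.1 kcal/mol in the median, gaps by 0.5 kcal/mol, each taken without its sign; in eight of ten pairs the gap moves by 1.0 kcal/mol at most; 278 of the pairs have a gap that is called at B3LYP-D3(BJ)/def2-SVP: at B3LYP-D3(BJ)/def2-TZVP the order is kept in 234 of these, turned round in none and too close to call in 44; the count takes in this pair too.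

Turning to a further pair of the class, the gap at B3LYP-D3(BJ)/def2-SVP stands for the gap at B3LYP-D3(BJ)/def2-TZVP, give or take 1.0 kcal/mol in eight cases of ten; the barriers themselves move at least twice as far: 4.1 kcal/mol in the median against 0.5 kcal/mol; these numbers leave aside how near either level comes to the truth.

Worked on this pair: a move of 1.5 kcal/mol, beyond the allowance of 1.0 kcal/mol; the acetoxy member has the lower barrier at B3LYP-D3(BJ)/def2-SVP; at B3LYP-D3(BJ)/def2-TZVP the two are too close to call.

How often such an estimate holds was counted on some computed cases of the class; for further cases it may hold less often.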